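`Br[c:2]1[n:1][n:11][cH:3][n:8][n:6]1.CO[C:7]#[CH:5]>>CO[C:7]1=[CH:5][C@@H:3]2[N:11]=[N:1][C@@:2]1(Br)[N:6]=[N:8]2`

`COc1ccc(-[c:2]2[n:1][n:11][cH:3][n:8][n:6]2)cc1.CO[C:7]#[CH:5]>>COc1ccc([C@@:2]23[N:1]=[N:11][C@@H:3]([N:8]=[N:6]2)[CH:5]=[C:7]3OC)cc1`

The two reactions shown share their class: either one, taken from left to right as drawn, is a Diels-Alder reaction of an azine with an alkyne.

The single change between the two structures is the group on C2: a bromine atom in the bromo member, a 4-methoxyphenyl group in the 4-methoxyphenyl member. On the left-hand side of each reaction stand two molecules. One is a six-membered ring of four nitrogen atoms and two carbon atoms. The other is an alkyne with a methoxy group on one end and a hydrogen on the other. In the ring, C2 is flanked by N1 and N6, and C3, which carries a hydrogen, by N11 and N8. In the alkyne, C7 bears the methoxy group and C5 the hydrogen. The right-hand side of each reaction is one molecule, a bicycle with C2 and C3 as bridgeheads, linked by three two-atom bridges: N1-N11, N6-N8 and C7-C5.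

In both members C2-C7 forms and C3-C5 forms. No drawn bond breaks. C7-C5 drops to a double bond. C2-N1, C2-N6, N8-C3 and N11-C3 drop to single bonds. N1-N11 and N6-N8 rise to double bonds.

On the left-hand side the changed group sits on C2, a ring carbon and one of the atoms whose bonds change. On the right-hand side it sits on that atom as a bridgehead substituent. In the 4-methoxyphenyl member a phenyl carbon is the atom next to C2, and the methoxy group of that substituent stands further off, on the position of the phenyl ring opposite the link to C2.

Either member's reaction energy is a difference between the separate, relaxed molecules of the two sides: right-hand side less left-hand side; a difference of 1.0 kcal/mol or less is too close to call; above that, the lower reaction energy is the more negative or less positive one; the four reaction energies are electronic energies, computed for the gas phase; the same structures, those optimised at B3LYP-D3(BJ)/def2-SVP, are used at both levels.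

At B3LYP-D3(BJ)/def2-SVP the bromo member shows a reaction energy of -46.9 kcal/mol, the 4-methoxyphenyl member one of -41.7 kcal/mol; the difference comes to 5.2 kcal/mol, and the lower value belongs to the bromo member.

At ωB97M-V/def2-TZVP, -48.1 kcal/mol is computed as the reaction energy of the bromo member, -44.4 kcal/mol as that of the 4-methoxyphenyl member; the difference comes to 3.7 kcal/mol, and the lower value belongs to the bromo member.

The difference, the 4-methoxyphenyl member's reaction energy less the bromo member's, is what a formal exchange would cost or give: the 4-methoxyphenyl member's reaction forwards together with the bromo member's backwards.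

The bromo member's reaction energy shifts by -1.2 kcal/mol between B3LYP-D3(BJ)/def2-SVP and ωB97M-V/def2-TZVP; the 4-methoxyphenyl member's shifts by -2.7 kcal/mol; the difference was +5.2 kcal/mol and becomes +3.7 kcal/mol: a change of 1.5 kcal/mol.

For 100 counted pairs from 84 reactions of the class, signs aside, the median is 1.0 kcal/mol for a reaction energy's shift and 0.9 kcal/mol for a difference's change, and 1.2 kcal/mol bounds the change in eight pairs out of ten; 82 pairs can be ranked at B3LYP-D3(BJ)/def2-SVP, and at ωB97M-V/def2-TZVP the ranking is unchanged in 71, reversed in none and lost, as too close, in 11; this pair is one of the pairs counted for the class.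

If a further pair from the class is to be judged, the difference at ωB97M-V/def2-TZVP can be put equal to the one at B3LYP-D3(BJ)/def2-SVP, a rule that is off by 1.2 kcal/mol or less eight times out of ten; the lower member stays the lower in 71 of 82 pairs that can be ranked; one reaction energy alone shifts by 1.0 kcal/mol in the median, more than the 0.9 kcal/mol of a difference but short of double; the accuracy of either level is not what these counts test.

In this pair the difference changes by 1.5 kcal/mol, outside the rule's 1.2 kcal/mol; at B3LYP-D3(BJ)/def2-SVP as at ωB97M-V/def2-TZVP, the lower reaction energy belongs to the bromo member.

How often such an estimate holds was counted on some computed cases of the class; for further cases it may hold less often.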